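`CO[c:8]1[cH:4][cH:6]o[cH:3]1.Brc1ccc(C[CH:1]=[O:2])cc1`

Both reactions in this pair start from the same furan, `CO[c:8]1[cH:4][cH:6]o[cH:3]1`, which carries a methoxy group on C8 and hydrogens on C3, C4 and C6. C3 and C6 are the two ring carbons bonded to the furan oxygen, and C3 is the neighbour of C8. The partner is an aldehyde with carbonyl carbon C1 and oxygen O2. The 4-bromophenyl member is drawn as `CO[c:8]1[cH:4][cH:6]o[cH:3]1.Brc1ccc(C[CH:1]=[O:2])cc1>>CO[C:8]1=[CH:4][C@H:6]2O[C@@H:3]1[O:2][C@H:1]2Cc1ccc(Br)cc1`, and the fluoro member as `CO[c:8]1[cH:4][cH:6]o[cH:3]1.FC[CH:1]=[O:2]>>CO[C:8]1=[CH:4][C@@H:6]2O[C@H:3]1[O:2][C@@H:1]2CF`. Two bonds form, C6-C1 and C3-O2, while C1-O2 drops to a single bond and C4-C8 rises to a double bond. C1 carries a methylene group in both members, and that methylene bears fluorine in one and a 4-bromophenyl ring in the other. The change stands one atom away from C1, an atom that gains a bond, and the furan stays the same throughout. The bromine lies further off, on the far side of the ring.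

From these structures the forecaster reasoned that the furan would be the nucleophilic partner and the aldehyde the electrophile. It reasoned that the barrier would depend mostly on the energy of the carbonyl acceptor orbital. A fluorine on the methylene should pull electron density through the sigma framework and should lower that orbital. The aryl group behind its methylene was expected to be only mildly withdrawing, with the bromine adding little. The forecaster thought that the aromatic face of this group could recover some energy through attractive contact with the furan. The forecaster concluded that the effect of fluorine would outweigh that contact, and that the fluoro member should have the lower barrier by a margin it put a figure on.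

Energies are given in electronic energy at ωB97M-V/def2-TZVP//B3LYP-D3(BJ)/def2-SVP in the gas phase and a barrier is counted from the separated molecules, unless something else is named. Now the barriers. The blind forecast that the fluoro member would have the lower barrier holds: the barrier in electronic energy above the separated molecules at ωB97M-V/def2-TZVP//B3LYP-D3(BJ)/def2-SVP in the gas phase for the fluoro member, 20.7 kcal/mol, is lower than that for the 4-bromophenyl member, 22.6 kcal/mol. From one member to the other, the barrier in electronic energy above the separated molecules at ωB97M-V/def2-TZVP//B3LYP-D3(BJ)/def2-SVP in the gas phase of the 4-bromophenyl member lies 1.9 kcal/mol above that of the fluoro member. The blind forecast of 2.0 kcal/mol for the gap by which the fluoro member would lie below the other, both barriers taken in electronic energy above the separated molecules at ωB97M-V/def2-TZVP//B3LYP-D3(BJ)/def2-SVP in the gas phase, came out 0.1 kcal/mol too large, which counts as a hit.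

The next question concerns the two transition states themselves. The change stands next to C1, and the new bond at that carbon is C6-C1, which joins the aldehyde to the furan at C6. The other new bond, C3-O2, closes at the oxygen of the same carbonyl. Bond orders are Wiberg bond orders in the IAO basis, at B3LYP-D3(BJ)/def2-SVP. For these two bonds across the pair, the two members are about the same in the C6-C1 distance, the C3-O2 distance, the share of its change in bond order that C6-C1 has made and the share of its change in bond order that C3-O2 has made, all at the transition state. Each member also has its own balance between the bonds. At the transition state of the fluoro member, C6-C1 is further along than C3-O2. In the other member of the pair, at the transition state of the 4-bromophenyl member, C3-O2 is less advanced than C6-C1. Along the path, the transition state is central in both members.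

At the end of the step stand the products, `COC1=C[C@H]2O[C@@H]1O[C@H]2Cc1ccc(Br)cc1` and `COC1=C[C@@H]2O[C@H]1O[C@@H]2CF`. For these two, the reaction energy in electronic energy between the separate, relaxed molecules of the two sides at ωB97M-V/def2-TZVP//B3LYP-D3(BJ)/def2-SVP in the gas phase for the fluoro member, -6.5 kcal/mol, and that for the 4-bromophenyl member, -5.6 kcal/mol, are about the same. The barriers can also be read at the level of the geometries. That level comes to a barrier of 18.2 kcal/mol in electronic energy above the separated molecules at B3LYP-D3(BJ)/def2-SVP in the gas phase for the fluoro member. Beside it stands a barrier of 19.2 kcal/mol in electronic energy above the separated molecules at B3LYP-D3(BJ)/def2-SVP in the gas phase for the 4-bromophenyl member.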